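`F/[CH:6]=[CH:8]/[CH:4]=[CH2:5].CO[C:9]1=[CH:2]CCC1=O`

What can be trusted at the start is the drawing. The two reactions share one diene, `[CH2:5]=[CH:4]/[CH:8]=[CH:6]/F`, with fluorine on its end carbon C6 and no substituent on its other end carbon, C5. Its partner is a five-membered ring ketone with a double bond between C9 and C2: `CO[C:9]1=[CH:2]CCC1=O` in the methoxy member and `C[C:9]1=[CH:2]CCC1=O` in the methyl member. The new bonds are C5-C9 and C6-C2. The varied group therefore stands directly on a carbon that gains a bond, and that carbon is also joined to the carbonyl carbon. Both transition states are exo, with the reacting atoms in a ring of six.

What should such a group do? From these structures one would expect the methoxy oxygen to feed lone-pair density into the enone. That should leave C2 a weaker acceptor, and it should raise the energy needed to reach the transition state. The forecaster reasoned that the methyl group would leave the enone closer to its parent reactivity. The forecaster thought that the oxygen lone pairs would add some repulsion toward the diene. It concluded that the methyl member should have the lower barrier, and it guessed a size for the gap.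

Barriers are counted from the separated molecules; unless something else is named they are given in electronic energy, in the gas phase, at ωB97M-V/def2-TZVP//B3LYP-D3(BJ)/def2-SVP. The blind forecast that the methyl member would have the lower barrier does not hold: the barrier in electronic energy above the separated molecules at ωB97M-V/def2-TZVP//B3LYP-D3(BJ)/def2-SVP in the gas phase for the methoxy member, 20.9 kcal/mol, is lower than that for the methyl member, 22.2 kcal/mol. On the size of the gap, the blind forecast of 1.5 kcal/mol for the gap by which the methyl member would lie below the other, both barriers taken in electronic energy above the separated molecules at ωB97M-V/def2-TZVP//B3LYP-D3(BJ)/def2-SVP in the gas phase, came out 2.8 kcal/mol too large. What, then, does the one change do to the barrier? In the calculation, the barrier in electronic energy above the separated molecules at ωB97M-V/def2-TZVP//B3LYP-D3(BJ)/def2-SVP in the gas phase of the methoxy member lies 1.3 kcal/mol below that of the methyl member.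

How far does this gap hang on the method? The barrier in electronic energy above the separated molecules at B3LYP-D3(BJ)/def2-SVP in the gas phase for the methyl member, 15.8 kcal/mol, is higher than that for the methoxy member, 12.8 kcal/mol. And where does the step end? The reaction energy in electronic energy between the separate, relaxed molecules of the two sides at ωB97M-V/def2-TZVP//B3LYP-D3(BJ)/def2-SVP in the gas phase for the methyl member, -40.9 kcal/mol, and that for the methoxy member, -40.3 kcal/mol, are about the same.

The transition states come next, and the terms need fixing: by bond order is meant the Wiberg bond order in the IAO basis, by charge the IAO charge, at B3LYP-D3(BJ)/def2-SVP. Where on the path does each transition state stand? The transition state is early in both members. The two members are about the same in the mean share of their change in bond order that the two forming bonds have made and the charge on C6, all at the transition state.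

That leaves the individual bonds. The group stands on C9. The bond to ask about next is C5-C9, with C6-C2 beside it. Of these two, at the transition state of the methoxy member, C5-C9 is less advanced than C6-C2. How evenly do the bonds change in each member? The synchronicity at the transition state of the methyl member, 0.83, is larger than that at the transition state of the methoxy member, 0.52.

What charge sits on the carbon that carries the group? The charge on C9 at the transition state of the methyl member, -0.03 e, is more negative than that at the transition state of the methoxy member, 0.16 e. And what charge sits on the diene carbon bonding to it? The charge on C5 at the transition state of the methyl member, -0.26 e, is more positive than that at the transition state of the methoxy member, -0.30 e.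

Does the charge on C5 go along with the barrier here?

In this pair the lower barrier in electronic energy above the separated molecules at ωB97M-V/def2-TZVP//B3LYP-D3(BJ)/def2-SVP in the gas phase goes with the more negative charge on C5 at the transition state.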